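What happens to the atoms in this step, and how far can its barrier differ between two kinds of calculation?

Let us begin with the groups as drawn in `N[C:2]([C:1](=[O:4])[OH:5])=[C:3](O)O>>N[C:2](=[C:1]=[O:4])[C:3](O)(O)[OH:5]`: C2 carries an amino group, C3 carries two hydroxyl groups, and C1, joined to C2 by a single bond, is the carbon of a carboxylic acid group, with O4 as its carbonyl oxygen and O5 as its hydroxyl oxygen. A class here gathers steps in which the same bonds change; in this step a carbon-oxygen bond forms, a carbon-oxygen bond breaks, a carbon-carbon single bond becomes a double bond and a carbon-carbon double bond becomes a single bond; its fellow members are steps that start from one molecule, from two public data sets, recomputed here. Membership goes by the changing bonds and by which of them share an atom, not by what else the molecule bears; the largest member has 10 non-hydrogen atoms.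

The reactant is a single molecule: a carboxylic acid attached to a carbon-carbon double bond between C2 and C3. O5 is the atom that changes partners: the C3-O5 bond forms and the C1-O5 bond breaks. At the saddle point C1, C2, C3 and O5 form a ring of four atoms, and O4 lies outside it. C3-C2 drops to a single bond and C1-C2 rises to a double bond. The product, `N[C:2](=[C:1]=[O:4])[C:3](O)(O)[OH:5]`, is a ketene: C1 now bears double bonds to C2 and to O4, and C3 now bears three hydroxyl groups, one of them holding O5.

Electronic energies in the gas phase, barriers from the minimum at the reactant end of the path; both levels on geometries from B3LYP-D3(BJ)/def2-SVP. -3.0 kcal/mol: by so much this step's barrier moves from M06-2X/def2-TZVP, 57.6 kcal/mol, to ωB97M-V/def2-TZVP, 54.6 kcal/mol. Its class, 302 steps computed alike, has a median of -3.6 kcal/mol for that change, with eight of ten from -4.7 kcal/mol to -2.9 kcal/mol: this step lies inside that span. The barrier at ωB97M-V/def2-TZVP of a next step computed alike is estimated by its barrier at M06-2X/def2-TZVP with the class's median added, give or take 1.1 kcal/mol: in the class itself that held for eight of ten or more of the steps. With nothing added this step's barriers at M06-2X/def2-TZVP and at ωB97M-V/def2-TZVP lie 3.0 kcal/mol apart; once the median is added the distance is 0.6 kcal/mol (the sum: 54.0 kcal/mol): within the allowance. This step belongs to the 302 steps counted.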